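Let us begin with the groups on the ring atoms of `N#Cc1cccc(-[c:5]2[n:9][n:6](C3CC3)[c:4](=O)[o:3]2)c1`. The ring has five members. C5 carries a phenyl ring with a cyano group in the meta position, N6 carries a cyclopropyl group, and C4 carries a carbonyl oxygen. N9 sits between C5 and N6, and O3 sits between C4 and C5. C4 and O3 are neighbours, with C4 held to the rest of the ring through N6 and O3 held to it through C5.

The whole change on the board is `N#Cc1cccc(-[c:5]2[n:9][n:6](C3CC3)[c:4](=O)[o:3]2)c1>>N#Cc1cccc([C:5]#[N+:9][N-:6]C2CC2)c1.O=[C:4]=[O:3]`. As drawn, from left to right, this step is a loss of carbon dioxide from a 1,3,4-oxadiazol-2(3H)-one to a nitrile imine.

Reading both sides, we see that C5-O3 breaks and N6-C4 breaks, and that C4 and O3 leave as carbon dioxide. C4-O3 rises to a double bond in that molecule. On the right, C5-N9 is drawn as a triple bond, with a positive formal charge on N9 and a negative one on N6. The aryl ring stays on C5 and the cyclopropyl group stays on N6, and the cyano group is drawn alike on both sides.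

We fix our conventions before we walk the path: the setting, unless another is named: electronic energy, B3LYP-D3(BJ)/def2-SVP, the gas phase, with a barrier measured from the minimum at the reactant end of the path. The bond orders are of Wiberg's kind, in the IAO basis.

Do C5-O3 and N6-C4 change together or one after the other? Along the path C5-O3 changes before N6-C4. Now we place each bond on the stretch. C5-O3 has made half of its change by 28% of the stretch of the path in which the bonds change, and N6-C4 has made half of its change by 54% of that stretch.

Where does the transition state lie? The transition state is reached at 54% of that stretch. We look at C5-O3 and N6-C4 there: 54% of the way along the stretch of the path in which the bonds change, the electronic energy at B3LYP-D3(BJ)/def2-SVP in the gas phase lies 56.2 kcal/mol above the minimum at the reactant end of the path; C5-O3 measures 2.44 Å (bond order 0.12), N6-C4 measures 1.69 Å (0.58).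

How high is the transition state? The calculation gives a 56.2 kcal/mol barrier above the minimum at the reactant end of the path, in electronic energy at B3LYP-D3(BJ)/def2-SVP in the gas phase. Right beside it stands a 63.2 kcal/mol barrier above the minimum at the reactant end of the path, in electronic energy at ωB97M-V/def2-TZVP//B3LYP-D3(BJ)/def2-SVP in the gas phase.

Which of the two bonds has come further at the transition state? At the transition state, N6-C4 is less advanced than C5-O3. How far have the two breaking bonds come there? Early or late is judged here by the bond orders: on average the two breaking bonds have come 69% of their way at the transition state (early under 40%, late over 60%), which makes it late; the place on the way, in per cent of the stretch, is a second measure. The path has a single stage.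

Then we turn again to O3 and C4: 99% of the way along the stretch of the path in which the bonds change, the electronic energy at B3LYP-D3(BJ)/def2-SVP in the gas phase lies 48.7 kcal/mol above the minimum at the reactant end of the path; C5-O3 measures 2.92 Å (bond order 0.01), N6-C4 measures 2.23 Å (0.13). The point at 99% of that stretch is not the path's end: its energy stands 7.5 kcal/mol above the minimum at the product end of the path. For the whole step we have a reaction energy that comes to 41.2 kcal/mol between the minima at the two ends of the path, in electronic energy at B3LYP-D3(BJ)/def2-SVP in the gas phase.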